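Note to self: read the drawing through, then walk the path. Straight from the drawing: `C/[N+:7]([O-:6])=[CH:5]/c1ccccc1F.N#CC[C:3]#[CH:4]>>C[N:7]1[O:6][C:3](CC#N)=[CH:4][C@H:5]1c1ccccc1F`. On the left, C5 carries one hydrogen and a phenyl ring, and the fluorine of that ring stands on the carbon adjacent to the one joined to C5. C5 is double-bonded to N7, which carries the methyl group and O6; the formal plus charge is on N7 and the formal minus charge on O6. In the other partner, C4 is the alkyne end and carries only hydrogen, while C3 carries a methylene group, and that methylene holds the cyano group. The cyano group sits one carbon away from C3 and is drawn alike on both sides.

The step drawn here, read from left to right, is a 1,3-dipolar cycloaddition of a nitrone to an alkyne.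

Two bonds form: C5-C4 and O6-C3. The oxygen thus ends up on the substituted alkyne carbon, and C5 on the carbon that keeps its hydrogen. C5-N7 drops to a single bond. C4-C3 is drawn triple on the left and double on the right. The right-hand structure holds a five-membered ring with nitrogen and oxygen as neighbours, and it carries no formal charges.

Conventions for everything below: unless something else is named, barriers are counted from the complex of the two partners and given in electronic energy, in the gas phase, at B3LYP-D3(BJ)/def2-SVP, and bond orders are Wiberg bond orders in the IAO basis.

The atoms to watch along the path are C5, C4, O6 and C3: once 2% of the stretch of the path in which the bonds change lies behind, the electronic energy at B3LYP-D3(BJ)/def2-SVP in the gas phase has come to 10.0 kcal/mol above the complex of the two partners; C5-C4 measures 2.63 Å (bond order 0.05), O6-C3 measures 2.47 Å (0.06).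

Where does the transition state lie? The transition state lies at 41% of the stretch of the path in which the bonds change. How high is that point? The calculation gives a barrier of 20.3 kcal/mol in electronic energy above the complex of the two partners at B3LYP-D3(BJ)/def2-SVP in the gas phase. Beside it stands a barrier of 21.4 kcal/mol in electronic energy above the complex of the two partners at ωB97M-V/def2-TZVP//B3LYP-D3(BJ)/def2-SVP in the gas phase. How far have the bond changes come at that point? Judged by how far the bond changes have come at the transition state, 33% on average (under 40% early, over 60% late), the transition state is early; the per cent of the stretch says where it lies on the way, which is another measure. The path runs in one stage.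

Past the transition state, the pairs to look at again are C5 with C4 and O6 with C3: once 74% of the stretch of the path in which the bonds change lies behind, the electronic energy at B3LYP-D3(BJ)/def2-SVP in the gas phase has come to 0.7 kcal/mol above the complex of the two partners; C5-C4 measures 1.82 Å (bond order 0.78), O6-C3 measures 1.71 Å (0.75).

From the point at 74% of that stretch the energy has 35.5 kcal/mol yet to fall to the minimum at the product end of the path. The step has a -34.8 kcal/mol reaction energy in electronic energy between the minima at the two ends of the path at B3LYP-D3(BJ)/def2-SVP in the gas phase.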